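`CC(C)(C)[S@:7](=[O:4])[S:6][CH2:8]c1ccoc1`

Start with what stays the same in both reactions. You have a tert-butyl group on S7, an oxygen, O4, double-bonded to S7, a sulfur, S6, bridging S7 and C8, and a hydrogen, H8, on C8. Here is the step as drawn for one of the two: `CC(C)(C)[S@:7](=[O:4])[S:6][CH2:8]c1ccoc1>>CC(C)(C)[S:7][OH:4].c1cc([CH:8]=[S:6])co1`. Follow the atoms. H8 moves from C8 to O4: H8-O4 forms, H8-C8 breaks, and S6-S7 breaks in the same step. Count round the reacting atoms at the transition state: H8, O4, S7, S6, C8, a ring of five atoms. On the product side, C8-S6 rises to a double bond and S7-O4 drops to a single bond, and you are left with `CC(C)(C)SO` and `S=Cc1ccoc1`.

So what differs? Only the group on C8. In the reaction above it is 3-furyl; in `CC(C)(C)[S@:7](=[O:4])[S:6][CH2:8]c1cc(F)cc(F)c1` it is 3,5-difluorophenyl. Where does that group sit? Directly on C8, an atom that gives up H8 and ends up double-bonded to S6. That leaves you two questions to carry along. Does the group move the barrier? And what do the two transition states look like, at C8 and around it?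

Let us fix the terms for energies: unless something else is named, an energy here is an electronic energy at ωB97M-V/def2-TZVP on geometries from B3LYP-D3(BJ)/def2-SVP in the gas phase and a barrier is counted from the reactant at its lowest located minimum. Now the barrier: going from the 3,5-difluorophenyl member to the 3-furyl member raises the barrier in electronic energy above the reactant at its lowest located minimum at ωB97M-V/def2-TZVP//B3LYP-D3(BJ)/def2-SVP in the gas phase by 3.1 kcal/mol, from 23.9 kcal/mol to 27.0 kcal/mol.

Turn to the transition states, and keep in mind that bond orders are Wiberg bond orders in the IAO basis and charges are IAO charges, at B3LYP-D3(BJ)/def2-SVP. Begin at C8, where the group sits. The bond to ask about there is H8-C8, and with it H8-O4, the new bond to the same hydrogen. How do the two stand in the 3,5-difluorophenyl member? H8-C8 and H8-O4 are about equally far along at the transition state of the 3,5-difluorophenyl member. And in the 3-furyl member? H8-C8 and H8-O4 are about equally far along at the transition state of the 3-furyl member. Where on the path do these saddle points sit? In the calculation, the transition state is central in both members.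

What about the remaining measures of the reacting core? Here you find that the two members are about the same in the mean share of their change in bond order that the three forming and breaking bonds have made, the charge on H8, the charge on C8, the charge on S7, the charge on O4 and the synchronicity, all at the transition state. Now look at S6, the atom bonded to C8 that parts from S7. What charge does it carry? The charge on S6 at the transition state of the 3,5-difluorophenyl member, -0.03 e, is more positive than that at the transition state of the 3-furyl member, -0.06 e.

Where does the step end? The reaction energy in electronic energy between the separate, relaxed molecules of the two sides at ωB97M-V/def2-TZVP//B3LYP-D3(BJ)/def2-SVP in the gas phase for the 3,5-difluorophenyl member, 19.6 kcal/mol, is higher than that for the 3-furyl member, 17.8 kcal/mol. One last look at the barriers: the barrier in electronic energy above the reactant at its lowest located minimum at B3LYP-D3(BJ)/def2-SVP in the gas phase for the 3,5-difluorophenyl member, 14.5 kcal/mol, is lower than that for the 3-furyl member, 16.0 kcal/mol.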